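Bonds to watch in `C[C:7](=[O:6])[SiH:4](C)C>>C[C:7][O:6][SiH:4](C)C`: Si4-O6 has to form and Si4-C7 has to break. As drawn, from left to right, this step is a 1,2-shift of silicon from carbon to oxygen in an acylsilane. The reactant `C[C:7](=[O:6])[SiH:4](C)C` is a carbonyl compound with silicon directly on the carbonyl carbon. C7 is that carbon: it bears a methyl group, the double bond to O6 and the bond to Si4. O6 is terminal, bonded to C7 alone. Si4 carries one hydrogen and two methyl groups beside its bond to C7. In the product `C[C:7][O:6][SiH:4](C)C` the new bond is Si4-O6, and C7-O6 drops to a single bond. O6 now bridges C7 and Si4. C7 bears just its methyl group and O6, with no formal charge, a carbene carbon as drawn. Both barriers are electronic energies in the gas phase, counted from the reactant at its lowest located minimum, on geometries from B3LYP-D3(BJ)/def2-SVP. The barrier of this step: 35.6 kcal/mol at B3LYP-D3(BJ)/def2-SVP; 32.6 kcal/mol at B3LYP-D3(BJ)/def2-TZVP; the move, -3.0 kcal/mol. Among the 87 steps of its class computed alike the median move is -3.6 kcal/mol; between -4.1 kcal/mol and -3.2 kcal/mol lie eight of ten: this step lies over the upper end of that span. For a next step computed alike expect the barrier at B3LYP-D3(BJ)/def2-TZVP within 0.5 kcal/mol of its barrier at B3LYP-D3(BJ)/def2-SVP plus the class's median: the sum lay that near in eight of ten or more of the steps counted. With nothing added this step's barriers at B3LYP-D3(BJ)/def2-SVP and at B3LYP-D3(BJ)/def2-TZVP lie 3.0 kcal/mol apart; adding the median gives 32.0 kcal/mol and leaves 0.6 kcal/mol: outside the allowance. None of the 87 steps counted is this step.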